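Bonds to make and break in `C[C:9]1(C)[CH:1]=[CH:2][CH:3]=[C:4](Cl)[S:6]1>>C[C:9](C)=[CH:1]/[CH:2]=[CH:3]\[C:4](Cl)=[S:6]`: S6-C9 breaks; S6-C4, C9-C1 and C2-C3 each rise to a double bond; C1-C2 and C3-C4 each drop to a single bond. As drawn, from left to right, this step is a six-electron ring opening of a 2H-thiopyran, in which the bond from sulfur to the saturated ring carbon breaks, to an open-chain thiocarbonyl compound with a cis middle double bond. The reactant is a six-membered ring of S6, C9, C1, C2, C3 and C4. C9 bears two methyl groups and is bonded to S6 and C1. C4 bears a chlorine atom and is bonded to S6 and C3. C1, C2 and C3 each carry one hydrogen. In the product the ring is gone: C4 now bears S6 as a terminal thiocarbonyl sulfur beside the chlorine, and C9, with its two methyl groups, is the end of a carbon chain, double-bonded to C1. Both barriers are electronic energies in the gas phase, counted from the reactant at its lowest located minimum, on geometries from B3LYP-D3(BJ)/def2-SVP. The barrier of this step: 21.1 kcal/mol at B3LYP-D3(BJ)/def2-SVP; 29.8 kcal/mol at ωB97M-V/def2-TZVP; the move, +8.7 kcal/mol. For that change the class's median is +8.0 kcal/mol over 290 steps computed alike; eight of ten lie between +7.2 kcal/mol and +8.5 kcal/mol; this step lies over the upper end of that span. Take the barrier at B3LYP-D3(BJ)/def2-SVP of a next step computed alike and add the median of its class; the barrier at ωB97M-V/def2-TZVP should lie within 0.8 kcal/mol of that: it held in eight of ten or more of these steps. By themselves this step's two barriers differ by 8.7 kcal/mol; once the median is added the distance is 0.7 kcal/mol (the sum: 29.1 kcal/mol): within the allowance; the allowance is the longer of the span's two sides from the median, so a step beyond the end nearer the median can still lie within the allowance. This step belongs to the 290 steps counted.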